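Look at this reaction with me: `CCC[C:9](COC/[CH:8]=[CH:6]/[CH:4]=[CH2:2])=[CH2:7]>>CCC[C@:9]12COC[C@H:8]1[CH:6]=[CH:4][CH2:2][CH2:7]2`. What sits on the reacting atoms? Start at the left-hand end of the reactant. C9 carries a propyl chain and a methylene group that leads to the ether oxygen, and its double-bond partner C7 is a bare methylene end. Now go along the tether. Past the oxygen comes a second methylene group, and that one is attached to C8. C8 carries one hydrogen and opens a diene that runs through C6 and C4 to C2, another bare methylene end. So one chain holds both reacting parts, with three tether atoms between C8 and C9.

As drawn, from left to right, this step is an intramolecular Diels-Alder reaction.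

What changes? Two bonds form: C2-C7 and C8-C9. C4-C6 rises to a double bond. C2-C4 drops to a single bond, C6-C8 drops to a single bond, and C7-C9 drops to a single bond. Count the rings in the drawn product and you find two: a five-membered ring that holds the oxygen, and a six-membered all-carbon ring. They share the C8-C9 bond, and C9 ends up with the propyl chain and no hydrogen. At the saddle point the two rings meet at a reacting carbon-carbon bond, and the ring fusion is cis.

The saddle point and the minima on both sides were optimised at B3LYP-D3(BJ)/def2-SVP. Every other level you meet today is a single point on those geometries. Two questions are open. What does each of the other levels do to the barrier? And what number does each level give for it? Here the level is B3LYP-D3(BJ)/def2-SVP in the gas phase, energies are told in electronic energy and a barrier is measured from the reactant at its lowest located minimum, save where something else is named.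

Take the shifts in turn, one level after another. Set against B3LYP-D3(BJ)/def2-SVP, B3LYP/def2-SVP//B3LYP-D3(BJ)/def2-SVP raises the barrier, counted from the reactant at its lowest located minimum, by 6.4 kcal/mol; both barriers are in electronic energy in the gas phase. What about the next level? Set against B3LYP-D3(BJ)/def2-SVP, M06-2X/6-31G(d)//B3LYP-D3(BJ)/def2-SVP raises the barrier, counted from the reactant at its lowest located minimum, by 1.3 kcal/mol; both barriers are in electronic energy in the gas phase. And the last one? Set against B3LYP-D3(BJ)/def2-SVP, ωB97M-V/def2-TZVP//B3LYP-D3(BJ)/def2-SVP raises the barrier, counted from the reactant at its lowest located minimum, by 4.4 kcal/mol; both barriers are in electronic energy in the gas phase.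

Now the barriers themselves, in the same order. You begin from a barrier of 22.7 kcal/mol above the reactant at its lowest located minimum, in electronic energy at B3LYP-D3(BJ)/def2-SVP in the gas phase. Beside it stands a barrier of 29.1 kcal/mol above the reactant at its lowest located minimum, in electronic energy at B3LYP/def2-SVP//B3LYP-D3(BJ)/def2-SVP in the gas phase. Then comes a barrier of 24.0 kcal/mol above the reactant at its lowest located minimum, in electronic energy at M06-2X/6-31G(d)//B3LYP-D3(BJ)/def2-SVP in the gas phase. The last entry is a barrier of 27.1 kcal/mol above the reactant at its lowest located minimum, in electronic energy at ωB97M-V/def2-TZVP//B3LYP-D3(BJ)/def2-SVP in the gas phase.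

What about the two ends of the step, reactant and product? Take the levels in that order once more. You begin from a reaction energy that comes to -34.0 kcal/mol between the reactant and the product, each at its lowest located minimum, in electronic energy at B3LYP-D3(BJ)/def2-SVP in the gas phase. Beside it stands a reaction energy that comes to -28.3 kcal/mol between the reactant and the product, each at its lowest located minimum, in electronic energy at B3LYP/def2-SVP//B3LYP-D3(BJ)/def2-SVP in the gas phase. Then comes a reaction energy that comes to -40.3 kcal/mol between the reactant and the product, each at its lowest located minimum, in electronic energy at M06-2X/6-31G(d)//B3LYP-D3(BJ)/def2-SVP in the gas phase. The last entry is a reaction energy that comes to -38.1 kcal/mol between the reactant and the product, each at its lowest located minimum, in electronic energy at ωB97M-V/def2-TZVP//B3LYP-D3(BJ)/def2-SVP in the gas phase.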